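The bonds that have to be made and broken can be read from the labels in `C=[C:3]([O:6]O)[CH2:4][C:5](N)=O>>C=[C:3]=[CH2:4].N[C:5](=O)[O:6]O`. C5-O6 forms. C4-C5 breaks, C3-O6 breaks, and C4-C3 rises to a double bond. On the left, C3 carries a terminal methylene group, the inner oxygen O6 of a hydroperoxy group and the methylene carbon C4. C4 is joined to the amide carbon C5.

Where does each fragment end up? O6 keeps its bond to the outer oxygen and ends on C5. The amide carbon therefore leaves with the whole hydroperoxy group, and it keeps its amino group and its carbonyl oxygen. The other product is a chain of three carbons with C3 in the middle, joined by a double bond to each neighbour: one to the terminal methylene carbon, one to C4. One molecule has become two.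

What shape do the reacting atoms take on the way? At the saddle point they form a ring of four atoms: C3, C4, C5 and O6. That saddle point and the minima on both sides were optimised at B3LYP-D3(BJ)/def2-SVP. The other two levels, M06-2X/def2-TZVP and ωB97M-V/def2-TZVP, are single points on those geometries.

How far does the barrier of this one step differ from level to level, and how far does the reaction energy? The level is B3LYP-D3(BJ)/def2-SVP in the gas phase and the energies are given in electronic energy, unless something else is named; a barrier is counted from the minimum at the reactant end of the path.

Take the shift at the first of the two single-point levels. Set against B3LYP-D3(BJ)/def2-SVP, M06-2X/def2-TZVP//B3LYP-D3(BJ)/def2-SVP raises the barrier, counted from the minimum at the reactant end of the path, by 3.9 kcal/mol, both in electronic energy in the gas phase. The second single-point level is next. Set against B3LYP-D3(BJ)/def2-SVP, ωB97M-V/def2-TZVP//B3LYP-D3(BJ)/def2-SVP raises the barrier, counted from the minimum at the reactant end of the path, by 2.0 kcal/mol, both in electronic energy in the gas phase.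

How high are the barriers themselves, starting from the level of the geometries and keeping the same order? The barrier in electronic energy above the minimum at the reactant end of the path in the gas phase, always with the saddle point and the minima on both sides as optimised at B3LYP-D3(BJ)/def2-SVP, comes to 77.5 kcal/mol at B3LYP-D3(BJ)/def2-SVP, 81.4 kcal/mol at M06-2X/def2-TZVP and 79.5 kcal/mol at ωB97M-V/def2-TZVP.

The last question concerns the two ends of the path. The calculation gives a reaction energy in electronic energy between the minima at the two ends of the path at B3LYP-D3(BJ)/def2-SVP in the gas phase that comes to 23.0 kcal/mol. Next stands a reaction energy in electronic energy between the minima at the two ends of the path at M06-2X/def2-TZVP//B3LYP-D3(BJ)/def2-SVP in the gas phase that comes to 21.6 kcal/mol. The final value is a reaction energy in electronic energy between the minima at the two ends of the path at ωB97M-V/def2-TZVP//B3LYP-D3(BJ)/def2-SVP in the gas phase that comes to 21.9 kcal/mol.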